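Groups at the reacting atoms, straight off `COC/[CH:3]=[CH:1]\[CH:7]=[CH:9]/[CH:2]=[C:6]=O>>COC[C@H:3]1[CH:1]=[CH:7][CH:9]=[CH:2][C:6]1=O`: C3 carries a methoxymethyl group and one hydrogen. C1, C7, C9 and C2 each carry one hydrogen beside their two chain neighbours. C6 carries its oxygen, doubly bonded, and its neighbour C2. The methoxymethyl group is the one substituent on this stretch of carbons, attached to C3 through its methylene carbon, with the ether oxygen one carbon away from C3. The step drawn here, read from left to right, is a six-electron ring closure of a dienylketene to a cyclohexa-2,4-dienone.

Left side: an open chain with the methoxymethyl group at one end of the unsaturated stretch and the ketene carbon at the other. Three carbon-carbon double bonds run along it, separated by single bonds: C3 to C1, C7 to C9, and C2 to C6. C6 also holds its double bond to oxygen.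

Right side: a ring of six carbons, in the order C3, C1, C7, C9, C2, C6. The ring has two carbon-carbon double bonds, C1 to C7 and C9 to C2. C6 is now a ketone carbon bonded to C2, C3 and the oxygen. C3 is a ring carbon with four single bonds, holding C1, C6, the methoxymethyl group and its hydrogen. It is a stereocentre, and the product is drawn with one configuration there.

Bond by bond. C6-C3 forms, and this new bond closes the ring. It joins the carbon bearing the methoxymethyl group to the carbon bearing the oxygen. All the other changes are changes of order along the chain. C2-C9 rises to a double bond. C7-C1 rises to a double bond. C6-C2 drops to a single bond. C9-C7 drops to a single bond. C1-C3 drops to a single bond. The carbon-oxygen double bond at C6 is drawn double on both sides, and the methoxymethyl group is drawn the same on both sides. One bond forms in this step, and the whole change runs around the six carbons named above.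

Energies are electronic, at B3LYP-D3(BJ)/def2-SVP in the gas phase, counted from the minimum at the reactant end of the path; how far a bond has come means the share made of its change in Wiberg bond order between the path's two ends. The step has a barrier of 10.4 kcal/mol and a reaction energy of -29.3 kcal/mol. The saddle point in numbers: C6-C3 2.22 Å (bond order 0.28). There the forming bond has come 29% of its way; in its class, 94 steps computed alike, the median is 28% and eight of ten lie between 25% and 29%: this step lies at the upper edge of that span, within a point of its end. Halved at the median of their reaction energies, -28.2 kcal/mol, these steps show a median of 27% at the saddle points of the more downhill half and of 28% in the other half: within a point of each other: in this class the two halves do not part; this step is of the more downhill half. Three classes, computed alike and ordered by their median reaction energies, each with that median and, behind it, the median of how far the bonds have come at its saddle points: an intramolecular Diels-Alder reaction, 166 steps: -36.3 kcal/mol, 35%; this step's class, 94 steps: -28.2 kcal/mol, 28%; a loss of carbon dioxide from a 1,3,4-oxathiazol-2-one to a nitrile sulfide, 44 steps: +8.6 kcal/mol, 62%. A next step of this step's class has 3 points to allow for around the class's median: eight of ten or more of its steps keep within that.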